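Read off the drawn reaction, `C=C[N:9]=[N+:8]=[N-:3].CCC(=O)[C:5](C)=[CH2:6]>>C=C[N:9]1[N:8]=[N:3][CH2:6][C@@:5]1(C)C(=O)CC`, a vinyl group sits on N9, while N8 and N3 carry no substituent and N3 ends the azide chain. On the other molecule, C5 bears a methyl group and the carbonyl group of a ketone, and C6 is a plain methylene end with two hydrogens. Partner A is `C=C[N:9]=[N+:8]=[N-:3]`, which bears N3, N8 and N9, and partner B is `[CH2:6]=[C:5](C)C(=O)CC`, which bears C5 and C6.

The step drawn here, read from left to right, is a 1,3-dipolar cycloaddition of an azide to an alkene.

Which bonds have to change? Two bonds form, N9-C5 and N3-C6, and a ring of five atoms closes. In the drawn product, C5-C6 drops to a single bond, and N9-N8 drops to a single bond as well. C5 ends up carrying the ring nitrogen N9, its methyl group, the carbonyl group and the ring carbon C6.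

What should these structures lead one to anticipate? The forecaster mistook N3 for the nucleophilic end, which in an azide is the substituted nitrogen, here N9, and reasoned that the unsubstituted C6 is the electrophilic target of N3. It reasoned that attack at the more substituted C5 should cost more. One would then expect an uneven saddle point, with N3-C6 the shorter bond and the one further along, and with N9-C5 the longer bond. The forecaster judged that the carbonyl group should activate the alkene moderately, with a methyl group on C5.

How long are the forming bonds at the saddle point? The optimised structure has N9-C5 at 2.20 Å and N3-C6 at 2.05 Å at the transition state. The forecast of 2.40 Å for N9-C5 came out 0.20 Å too long. The forecast of 2.15 Å for N3-C6 came out 0.10 Å too long, which counts as a hit.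

How far has each bond come? By bond order is meant the Wiberg bond order in the IAO basis, by charge the IAO charge, at B3LYP-D3(BJ)/def2-SVP. The two new contacts carry a bond order of 0.27 for N9-C5 at the transition state and a bond order of 0.42 for N3-C6. The multiple bonds of the two partners show a bond order of 1.46 for C5-C6 and a bond order of 1.39 for N9-N8. In terms of progress, N9-C5 stands at 29% of its change in bond order, and N3-C6 stands at 42% of its change in bond order. The blind forecast that N3-C6 would be further along than N9-C5 at the transition state has the numbers leaning in its favour: they put N3-C6 ahead, though not by enough on every measure for a firm call.

Where between reactant and product does this point lie? The two forming bonds have made 35% of their change in bond order on average at the transition state, and the saddle point is early. And the course of the bonds along the path? Along the path the bonds change in one stage.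

Now the energies. Unless something else is named, barriers are counted from the complex of the two partners and given in electronic energy, in the gas phase, at ωB97M-V/def2-TZVP//B3LYP-D3(BJ)/def2-SVP. What does it cost to bend each partner into shape? The electronic distortion energy of partner A at B3LYP-D3(BJ)/def2-SVP in the gas phase, 23.2 kcal/mol, is larger than that of partner B, 7.0 kcal/mol. Once the bent partners meet, the calculation finds an electronic interaction energy of -19.5 kcal/mol between the two distorted partners at the transition state at B3LYP-D3(BJ)/def2-SVP in the gas phase.

How high is the climb? The calculation arrives at a 23.0 kcal/mol barrier at ωB97M-V/def2-TZVP//B3LYP-D3(BJ)/def2-SVP in the gas phase, in electronic energy, above the complex of the two partners. The blind forecast of 22.0 kcal/mol for the barrier in electronic energy above the complex of the two partners at ωB97M-V/def2-TZVP//B3LYP-D3(BJ)/def2-SVP in the gas phase came out 1.0 kcal/mol too low, which counts as a hit.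

Where does the step end? The closed ring comes with a reaction energy of -22.8 kcal/mol at ωB97M-V/def2-TZVP//B3LYP-D3(BJ)/def2-SVP in the gas phase, in electronic energy, between the minima at the two ends of the path.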